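The ring of reacting atoms at the saddle point of `CC(=O)[C:8]#[N+:3][O-:6].FC(F)[C:7](C1CC1)=[O:9]>>CC(=O)[C:8]1=[N:3][O:6][C@:7](C(F)F)(C2CC2)[O:9]1` has five members: C8, N3, O6, C7 and O9.

Which bonds change in this ring? In `CC(=O)[C:8]#[N+:3][O-:6]`, C8 carries the acetyl group and is triply bonded to N3, and N3 bears O6. In `FC(F)[C:7](C1CC1)=[O:9]`, C7 carries the difluoromethyl and cyclopropyl groups and is doubly bonded to O9. C8-O9 forms, O6-C7 forms, and O9-C7 drops to a single bond. C8-N3 is drawn triple on the left and double on the right. As drawn, from left to right, this step is a 1,3-dipolar cycloaddition of a nitrile oxide to a carbonyl group.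

Where do the structures come from? The saddle point and the minima on both sides were optimised at B3LYP-D3(BJ)/def2-SVP, and each other level named here is a single point on those geometries.

How high is the barrier at the level of the optimisation, and what energy separates the two sides? The level is B3LYP-D3(BJ)/def2-SVP in the gas phase, the energies are given in electronic energy and a barrier is counted from the separated molecules, unless something else is named. The calculation finds a barrier that comes to 8.3 kcal/mol in electronic energy above the separated molecules at B3LYP-D3(BJ)/def2-SVP in the gas phase. For the whole step it has a reaction energy that comes to -31.1 kcal/mol in electronic energy between the separate, relaxed molecules of the two sides at B3LYP-D3(BJ)/def2-SVP in the gas phase.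

What does B3LYP/6-31G(d) give for the step? On those geometries the step has a barrier that comes to 13.5 kcal/mol in electronic energy above the separated molecules at B3LYP/6-31G(d)//B3LYP-D3(BJ)/def2-SVP in the gas phase. With it comes a reaction energy that comes to -28.1 kcal/mol in electronic energy between the separate, relaxed molecules of the two sides at B3LYP/6-31G(d)//B3LYP-D3(BJ)/def2-SVP in the gas phase. In electronic energy in the gas phase, the change from B3LYP-D3(BJ)/def2-SVP to B3LYP/6-31G(d)//B3LYP-D3(BJ)/def2-SVP raises the barrier, counted from the separated molecules, by 5.2 kcal/mol.

And PBE0-D3(BJ)/def2-SVP? The step now has a barrier that comes to 8.8 kcal/mol in electronic energy above the separated molecules at PBE0-D3(BJ)/def2-SVP//B3LYP-D3(BJ)/def2-SVP in the gas phase. Its two sides are separated by a reaction energy that comes to -36.9 kcal/mol in electronic energy between the separate, relaxed molecules of the two sides at PBE0-D3(BJ)/def2-SVP//B3LYP-D3(BJ)/def2-SVP in the gas phase. In electronic energy in the gas phase, the change from B3LYP-D3(BJ)/def2-SVP to PBE0-D3(BJ)/def2-SVP//B3LYP-D3(BJ)/def2-SVP moves the barrier, counted from the separated molecules, by 0.5 kcal/mol: the two values count as about the same.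

What stands at ωB97X-D/def2-SVP? On the same geometries the calculation yields a barrier that comes to 11.6 kcal/mol in electronic energy above the separated molecules at ωB97X-D/def2-SVP//B3LYP-D3(BJ)/def2-SVP in the gas phase. Beside it stands a reaction energy that comes to -36.8 kcal/mol in electronic energy between the separate, relaxed molecules of the two sides at ωB97X-D/def2-SVP//B3LYP-D3(BJ)/def2-SVP in the gas phase. In electronic energy in the gas phase, the change from B3LYP-D3(BJ)/def2-SVP to ωB97X-D/def2-SVP//B3LYP-D3(BJ)/def2-SVP raises the barrier, counted from the separated molecules, by 3.3 kcal/mol.

What remains is ωB97X-D/6-311+G(d,p), and what does it give? Here the step has a barrier that comes to 13.9 kcal/mol in electronic energy above the separated molecules at ωB97X-D/6-311+G(d,p)//B3LYP-D3(BJ)/def2-SVP in the gas phase. The two sides stand apart by a reaction energy that comes to -32.6 kcal/mol in electronic energy between the separate, relaxed molecules of the two sides at ωB97X-D/6-311+G(d,p)//B3LYP-D3(BJ)/def2-SVP in the gas phase. In electronic energy in the gas phase, the change from B3LYP-D3(BJ)/def2-SVP to ωB97X-D/6-311+G(d,p)//B3LYP-D3(BJ)/def2-SVP raises the barrier, counted from the separated molecules, by 5.6 kcal/mol.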